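Which bonds have to be made and broken in `CCC[C:7]#[N+:2][S-:9].c1ccc([C:3]#[CH:8])nc1>>CCC[c:7]1[n:2][s:9][c:3](-c2ccccn2)[cH:8]1`? Two bonds have to be made, C7-C8 and S9-C3, and the drawn structures mark none as broken. C7-N2 and C8-C3, both drawn triple on the left, stand as ring bonds on the right. The new ring closes through C7, N2, S9, C3 and C8. The step drawn here, read from left to right, is a 1,3-dipolar cycloaddition of a nitrile sulfide to an alkyne.

A careful reader asks next where the geometries come from. The saddle point and the minima on both sides were optimised at B3LYP-D3(BJ)/def2-SVP, and each other level here is a single point on those geometries. Unless something else is named, an energy here is an electronic energy at B3LYP-D3(BJ)/def2-SVP in the gas phase, and a barrier is counted from the separated molecules. What, then, has to be known? How high is the barrier at each level, and how far does each number differ from that of the geometry's own level?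

Begin with a change of basis set alone: in electronic energy in the gas phase, the change from B3LYP-D3(BJ)/def2-SVP to B3LYP-D3(BJ)/def2-TZVP//B3LYP-D3(BJ)/def2-SVP raises the barrier, counted from the separated molecules, by 3.0 kcal/mol. What happens with another functional on that same basis set? In electronic energy in the gas phase, the change from B3LYP-D3(BJ)/def2-SVP to M06-2X/def2-TZVP//B3LYP-D3(BJ)/def2-SVP raises the barrier, counted from the separated molecules, by 6.2 kcal/mol. Now return to the geometry's basis set and take a third functional: in electronic energy in the gas phase, the change from B3LYP-D3(BJ)/def2-SVP to PBE0-D3(BJ)/def2-SVP//B3LYP-D3(BJ)/def2-SVP moves the barrier, counted from the separated molecules, by 0.4 kcal/mol, which counts as about the same. And that third functional on the other basis set? In electronic energy in the gas phase, the change from B3LYP-D3(BJ)/def2-SVP to PBE0-D3(BJ)/def2-TZVP//B3LYP-D3(BJ)/def2-SVP raises the barrier, counted from the separated molecules, by 2.2 kcal/mol. One level remains, again on the geometry's basis set: in electronic energy in the gas phase, the change from B3LYP-D3(BJ)/def2-SVP to ωB97X-D/def2-SVP//B3LYP-D3(BJ)/def2-SVP raises the barrier, counted from the separated molecules, by 4.4 kcal/mol.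

With the shifts in hand, what are the barriers themselves? On the geometries optimised at B3LYP-D3(BJ)/def2-SVP, the saddle point's and those of the minima on both sides, the barrier in electronic energy above the separated molecules in the gas phase comes to 5.3 kcal/mol at B3LYP-D3(BJ)/def2-SVP, 8.3 kcal/mol at B3LYP-D3(BJ)/def2-TZVP, 11.5 kcal/mol at M06-2X/def2-TZVP, 4.9 kcal/mol at PBE0-D3(BJ)/def2-SVP, 7.5 kcal/mol at PBE0-D3(BJ)/def2-TZVP and 9.7 kcal/mol at ωB97X-D/def2-SVP.

What separates the two sides of the step in energy, and how does that number read at each level? The geometry's own level gives a reaction energy in electronic energy between the separate, relaxed molecules of the two sides at B3LYP-D3(BJ)/def2-SVP in the gas phase that comes to -84.4 kcal/mol. The change of basis set alone brings a reaction energy in electronic energy between the separate, relaxed molecules of the two sides at B3LYP-D3(BJ)/def2-TZVP//B3LYP-D3(BJ)/def2-SVP in the gas phase that comes to -80.8 kcal/mol. The next level in the same order brings a reaction energy in electronic energy between the separate, relaxed molecules of the two sides at M06-2X/def2-TZVP//B3LYP-D3(BJ)/def2-SVP in the gas phase that comes to -81.8 kcal/mol. Then comes a reaction energy in electronic energy between the separate, relaxed molecules of the two sides at PBE0-D3(BJ)/def2-SVP//B3LYP-D3(BJ)/def2-SVP in the gas phase that comes to -94.7 kcal/mol. Next stands a reaction energy in electronic energy between the separate, relaxed molecules of the two sides at PBE0-D3(BJ)/def2-TZVP//B3LYP-D3(BJ)/def2-SVP in the gas phase that comes to -92.7 kcal/mol. The last level brings a reaction energy in electronic energy between the separate, relaxed molecules of the two sides at ωB97X-D/def2-SVP//B3LYP-D3(BJ)/def2-SVP in the gas phase that comes to -89.3 kcal/mol.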